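Start with the bonds that have to be made and broken, and read them off the labels in `C[CH:9]=[C:2]=O.Clc1ccccc1[CH:6]=[O:3]>>C[C@@H:9]1[C:2](=O)[O:3][C@H:6]1c1ccccc1Cl`. The step drawn here, read from left to right, is a [2+2] cycloaddition of a ketene with a carbonyl compound to a beta-lactone. Which bonds form? Two of them: C9-C6, a new carbon-carbon bond, and C2-O3, a new carbon-oxygen bond. Which bonds break? None outright, as drawn. C9-C2 drops to a single bond, and C6-O3 drops to a single bond.

Now the two molecules. What is the one on the left? `C[CH:9]=[C:2]=O` is methylketene: a chain of C9, C2 and an oxygen atom, with a double bond from C9 to C2 and a second double bond from C2 to that oxygen. C9 carries a methyl group and one hydrogen, and C2 carries no further group. And the other molecule? `[O:3]=[CH:6]c1ccccc1Cl` is a benzaldehyde with a chlorine on its benzene ring. C6 is the aldehyde carbon: it has one hydrogen, a double bond to O3 and a bond to the ring. The chlorine stands on the ring carbon next to the one that holds C6, the ortho position.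

You can now pair the atoms: C9 of the ketene with C6 of the aldehyde, and C2 with O3. What is new in `C[C@@H:9]1[C:2](=O)[O:3][C@H:6]1c1ccccc1Cl`? A four-membered ring of C9, C2, O3 and C6. C2 now bears the ring oxygen O3 beside its carbonyl oxygen, C9 bears the methyl group and a hydrogen, and C6 bears the chlorophenyl group and a hydrogen. C9 and C6 are both stereocentres, with the configurations as drawn.

Counted from the separated molecules: electronic energies, gas phase, geometries from B3LYP-D3(BJ)/def2-SVP throughout. From B3LYP-D3(BJ)/def2-SVP to ωB97M-V/def2-TZVP this step's barrier goes from 14.8 kcal/mol to 21.6 kcal/mol: by +6.8 kcal/mol. That move has a median of +4.8 kcal/mol in its class (357 steps computed alike) and runs from +3.5 kcal/mol to +6.6 kcal/mol in eight of ten: this step lies over the upper end of that span. The barrier at B3LYP-D3(BJ)/def2-SVP with the class's median added came within 1.8 kcal/mol of the barrier at ωB97M-V/def2-TZVP in eight of ten or more of these steps: allow for as much on a next step of the class. Tried on this step: 19.6 kcal/mol expected, 21.6 kcal/mol found at ωB97M-V/def2-TZVP: off by 2.0 kcal/mol, outside the allowance.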